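How high is the barrier of this step, and what does its transition state look like?

Start with what the forecaster could see, and what it could not. It was given the structures, the bonds that change, the level and the medium, and it saw no number of the calculation. So let us read the same drawing before any energy appears. The reaction as drawn is `CS/C=[C:9](/[NH2+:1]c1ccc(Cl)cc1)[O-:7].[OH2:2]>>CS/C=[C:9](/[NH:1]c1ccc(Cl)cc1)[OH:7].[OH2:2]`.

As drawn, from left to right, this step is a proton transfer step of an addition of a nitrogen nucleophile to a heterocumulene (the proton moves in the zwitterion over one relay molecule).

Partner A is `CS/C=[C:9](\[O-:7])[NH2+:1]c1ccc(Cl)cc1`, which bears N1, H1, O7 and C9, and partner B is `[OH2:2]`, which bears O2 and H2. In partner A, C9 is bonded to N1 and O7, and by a double bond to a carbon that carries a methylsulfanyl group. N1 bears the para-chlorophenyl ring, two hydrogens, one of them H1, and a formal positive charge. O7 bears a formal negative charge. H1-O2 and O7-H2 form, and H1-N1 and O2-H2 break. H1 passes from N1 to O2, and H2 passes from O2 to O7, so partner B comes back as a water molecule that now holds H1 in place of H2. Both formal charges are gone on the product side.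

From these structures the forecaster reasoned that the proton on N1 would be acidic. It expected the para-chlorophenyl group to loosen H1-N1 further. It thought O7 would be a good proton acceptor. The forecaster concluded that both proton motions would push the same way. It assumed that partner A would be the less stable tautomer, so the step should run downhill and the transition state should come early. The forecaster argued that the cyclic arrangement should keep the electronic barrier intrinsically low. It expected the main free-energy cost to come from assembling the water onto partner A. The forecaster guessed one figure for the barrier from those two parts. It also guessed a length for H1-N1 and a length for H1-O2 at the transition state.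

Now turn to the calculation. The saddle point it locates has a single imaginary frequency of 1345i cm-1, and the path runs in one stage.

Begin with the proton H1 at the nitrogen. The optimised structures have H1-N1 measuring 1.04 Å at the reactant end of the path, and then H1-N1 measuring 1.32 Å at the transition state. The forecast of 1.20 Å for H1-N1 was 0.12 Å too short.

Follow the same proton to the oxygen of partner B. On the O2 side, the optimised structures give H1-O2 measuring 0.97 Å at the product end of the path and H1-O2 measuring 1.20 Å at the transition state. The forecast of 1.30 Å for H1-O2 was 0.10 Å too long, which counts as a hit.

The other proton, H2, has O2-H2 measuring 0.99 Å at the reactant end of the path, and then O2-H2 measuring 1.13 Å at the transition state. At O7, the same proton shows O7-H2 measuring 0.99 Å at the product end of the path and O7-H2 measuring 1.31 Å at the transition state.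

Next come the orbitals of the two partners, as a first look at how they meet. The gap from the HOMO of partner A to the LUMO of partner B at B3LYP-D3(BJ)/ma-def2-SVP (with p functions on hydrogen), 7.0 eV, is smaller than the gap from the HOMO of partner B to the LUMO of partner A at B3LYP-D3(BJ)/ma-def2-SVP (with p functions on hydrogen), 7.6 eV.

Now for the energy, and here is the convention for it: barriers are counted from the separated molecules; the geometries were optimised in that medium too; unless something else is named they are given in free energy (harmonic, 1 M), in a conductor-like polarizable continuum model of water, at ωB97M-V/def2-TZVP//B3LYP-D3(BJ)/ma-def2-SVP (with p functions on hydrogen). Split by partner, the 27.2 kcal/mol of electronic energy to distort partner A, the 12.1 kcal/mol of electronic energy to distort partner B and the electronic interaction energy of -36.8 kcal/mol between them add up to the barrier of 2.5 kcal/mol in electronic energy above the separated molecules at B3LYP-D3(BJ)/ma-def2-SVP (with p functions on hydrogen) in a conductor-like polarizable continuum model of water. For the step as a whole, the calculation has a reaction energy of -12.3 kcal/mol in free energy (harmonic, 1 M) between the separate, relaxed molecules of the two sides at ωB97M-V/def2-TZVP//B3LYP-D3(BJ)/ma-def2-SVP (with p functions on hydrogen) in a conductor-like polarizable continuum model of water.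

How high is the climb, then? On the geometries optimised at B3LYP-D3(BJ)/ma-def2-SVP (with p functions on hydrogen), the saddle point's and those of the minima on both sides, the barrier in free energy (harmonic, 1 M) above the separated molecules in a conductor-like polarizable continuum model of water comes to 8.0 kcal/mol at B3LYP-D3(BJ)/ma-def2-SVP (with p functions on hydrogen), 9.4 kcal/mol at B3LYP-D3(BJ)/def2-TZVP, 8.7 kcal/mol at M06-2X/def2-TZVP, 11.5 kcal/mol at ωB97X-D/def2-TZVP and 9.9 kcal/mol at ωB97M-V/def2-TZVP. The blind forecast of 9.0 kcal/mol for the barrier in free energy (harmonic, 1 M) above the separated molecules at ωB97M-V/def2-TZVP//B3LYP-D3(BJ)/ma-def2-SVP (with p functions on hydrogen) in a conductor-like polarizable continuum model of water was 0.9 kcal/mol too low, which counts as a hit.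

That leaves the look of the transition state, and for it we need one more convention: bond orders are Wiberg bond orders in the IAO basis and charges are IAO charges, at B3LYP-D3(BJ)/ma-def2-SVP (with p functions on hydrogen). The two bonds to H1 show an H1-N1 bond order of 0.42 at the transition state and an H1-O2 bond order of 0.45. The two bonds to H2 show an O2-H2 bond order of 0.52 and an O7-H2 bond order of 0.35. Around C9, the saddle point has an N1-C9 bond order of 0.89 and a C9-O7 bond order of 1.29. The oxygen of partner B carries -0.74 e on O2 at the reactant end of the path, and then -0.65 e on O2 at the transition state.

How far has each bond come? H1-N1 has made 47% of its change in bond order, and H1-O2 has made 49% of its change in bond order. O2-H2 has made 40% of its change in bond order, and O7-H2 has made 41% of its change in bond order. The four forming and breaking bonds have made 44% of their change in bond order on average, with a synchronicity of 0.95 at the transition state. The blind forecast that the transition state would be early does not hold: the transition state is central.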